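We begin at the metal, with the groups that sit next to it on the board: `[Rh+2:6]<-1<-2<-3<-4(<-[c-]5(C)[c]1(C)[c]2([c]3(C)[c]45C)C)([O:4]C(C)=[O:3])<-[n:1]1c(-c2ccnc[cH:5]2)[nH]c(c2-c1ncn2)O>>[Rh+2:6]<-1<-2<-3<-45(<-[n:1]6c(-c7ccnc[c:5]57)[nH]c(O)c5-c6ncn5)(<-[O:4]=C(C)[OH:3])<-[c]5([c]1(C)[c-]4(C)[c]3([c]52C)C)C`. The ligands of Rh6 at the start include pentamethylcyclopentadienyl and acetate. Beside them sits N1 of the fused ring system, and the acetate holds on through O4 while O3 hangs free. An arrow in the drawing marks a ligand atom that lends electrons to the metal, and arrows from neighbouring carbons stand for one side-on hold. In the drawing Rh6-C5 and H5-O3 form while C5-H5 breaks. In kind, the step is a metalation of an aromatic carbon by rhodium, with the proton passed to a bound carboxylate. Counting from the metal through O4, the acetate carbon, O3 and H5 to C5, we get a six-membered ring on the board. Opening the carboxylate chelate comes before this step and is not in the barrier. The neural network potential OrbMol v2 yielded structures and energies. The system carries a single positive charge, and the counterion was left out.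

The forecaster saw the kind of step, the drawing and a short note on the start, and no number. It reasoned that the free oxygen O3 could swing toward H5 without the acetate first giving up a bond to the metal, which pointed to a six-membered transfer in which the metal drew electron density from the C5-H5 bond while O3 pulled off the proton. It liked the closing ring, a five-membered metallacycle of the metal, N1, two linking carbons and C5, but it charged a cost for bringing the pyridine ring into one plane with the fused heterocycle and for the methylated ring pressing on the substrate. With C5 beside a ring carbon next to the pyridine nitrogen, it judged H5 fairly acidic, which helped the base, while the electron-poor ring offered the cationic metal less density, and it let these effects roughly offset into a moderate barrier. It then weighed the strong bond from the metal to an electron-poor aryl carbon against trading anionic acetate for neutral acetic acid held through O4, allowed the new hydroxyl a weak contact with the metallated fragment, and put the end slightly above the start. At the transition state it pictured a fairly late structure, with the metal-carbon bond almost formed and H5 shared.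

Now we turn to what the calculation found. How far has the metal reached toward C5? At the transition state Rh6-C5 measures 2.26 Å; it is 2.85 Å at the start and 2.06 Å at the end. The guess of 2.23 Å for Rh6-C5 at the saddle lay 0.03 Å too short. Next we watch the bond that is giving way. C5-H5 runs from 1.09 Å at the start to 1.31 Å in the transition state. The guess for C5-H5 in the transition structure, 1.36 Å, proved 0.05 Å too long. Where does the proton go? At the saddle point H5-O3 is 1.35 Å, at the end 0.98 Å. The angle C5-H5-O3 is 163° at the transition state. We also keep an eye on the hold of the acetate on the metal. Rh6-O4 goes from 2.03 Å through 2.09 Å at the saddle point to 2.18 Å. At the transition state the angle O4-Rh6-C5 comes to 100°. Then we look at the five-membered ring taking shape around the metal. The angle N1-Rh6-C5 goes from 76° in the transition state to 78° at the end.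

On to the energies. OrbMol v2 was fitted to ωB97M-V/def2-TZVPD, and a small network taught at this level on like steps corrected its electronic energies. Zero-point energy is left out of the electronic energies, and a hydrogen moves in this step. Barriers start from the starting minimum, in gas-phase electronic energy. On this scale we write down a 7.7 kcal/mol barrier. The path was followed from a single starting conformer. On the barrier the forecaster offered 17.0 kcal/mol, which is 9.3 kcal/mol too high. The step ends 9.1 kcal/mol below its start, and the end minimum faces a return barrier of 16.8 kcal/mol. The guess for end minus start, 2.0 kcal/mol, ended up 11.1 kcal/mol too high.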